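`CC(C)(C)[N+:3]([B-:2](F)(F)[CH2:9][CH:5]=[CH2:1])=[CH2:7]`

The question is what exchanging the isopropyl group on N3 for a tert-butyl group does to this shift of an allyl chain from boron to carbon.

Both reactions share the same reacting core. In each, B2 carries two fluorines, a formal negative charge and the allyl chain of C9, C5 and C1, while N3 carries a formal positive charge and is bonded to B2 and doubly to the methylene carbon C7. The tert-butyl member is drawn as `CC(C)(C)[N+:3]([B-:2](F)(F)[CH2:9][CH:5]=[CH2:1])=[CH2:7]>>CC(C)(C)[N:3]([B:2](F)F)[CH2:7][CH2:1][CH:5]=[CH2:9]`, and the isopropyl member as `CC(C)[N+:3]([B-:2](F)(F)[CH2:9][CH:5]=[CH2:1])=[CH2:7]>>CC(C)[N:3]([B:2](F)F)[CH2:7][CH2:1][CH:5]=[CH2:9]`. In both, C1-C7 forms and C9-B2 breaks. C1-C5 drops to a single bond, C5-C9 rises to a double bond, and N3-C7 drops to a single bond.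

The difference lies in the group on N3. The carbon bound to N3 bears three methyl groups in the tert-butyl member, and two methyl groups and a hydrogen in the isopropyl member. N3 takes part in neither C1-C7 nor C9-B2, but it is bonded directly to C7 and to B2, the atoms that carry those two bonds. The group therefore stands next to both reacting sites. What does this do to the barrier? How long are C1-C7 and C9-B2 at each saddle point, and what charges sit on the atoms at their ends? Where does each step finish?

For the barrier, what follows is electronic energy at ωB97M-V/def2-TZVP on geometries from B3LYP-D3(BJ)/def2-SVP in the gas phase, with each barrier counted from the reactant at its lowest located minimum, wherever nothing else is named. Going from the isopropyl member to the tert-butyl member raises the barrier in electronic energy above the reactant at its lowest located minimum at ωB97M-V/def2-TZVP//B3LYP-D3(BJ)/def2-SVP in the gas phase by 1.2 kcal/mol, from 10.4 kcal/mol to 11.6 kcal/mol.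

Now the two saddle points. In the tert-butyl member the reacting atoms form a ring of six atoms in a chair, and in the isopropyl member they form a ring of six atoms in a chair as well. The bond to look at is C1-C7, which closes at the carbon next to N3, and then C9-B2, which opens at the boron next to N3. For the charges and for the progress of the step, the bond orders are of Wiberg's kind, in the IAO basis and the charges are IAO charges, at B3LYP-D3(BJ)/def2-SVP. At these saddle points, the two members are about the same in the C1-C7 distance, the C9-B2 distance, the charge on C1, the charge on C9, the charge on B2 and the charge on C7, all at the transition state. As for the position on the path, the transition state is early in both members.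

The step finishes at `[CH2:9]=[CH:5][CH2:1][CH2:7][N:3]([B:2](F)F)C(C)(C)C` for the tert-butyl member and at `[CH2:9]=[CH:5][CH2:1][CH2:7][N:3]([B:2](F)F)C(C)C` for the isopropyl member, each with a neutral three-bonded boron on N3 and a terminal alkene. For these end points, the reaction energy in electronic energy between the reactant and the product, each at its lowest located minimum at ωB97M-V/def2-TZVP//B3LYP-D3(BJ)/def2-SVP in the gas phase for the isopropyl member, -23.1 kcal/mol, and that for the tert-butyl member, -22.4 kcal/mol, are about the same.

The barriers can also be read with the method that supplied the geometries: the barrier in electronic energy above the reactant at its lowest located minimum at B3LYP-D3(BJ)/def2-SVP in the gas phase for the isopropyl member, 7.1 kcal/mol, is lower than that for the tert-butyl member, 8.3 kcal/mol.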